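In `CC/[N:8]=[C:6](\COC(C)=O)[N:4](C)[C:1](C)=O>>CC[N:8](/[C:6](COC(C)=O)=[N:4]/C)[C:1](C)=O`, C1-N8 has to be made and C1-N4 has to be broken, but what else changes around those atoms?

As drawn, from left to right, this step is a 1,3-shift of an acyl group between the two nitrogens of an amidine.

Let us take the reactant atom by atom. It is an open-chain amidine with C6 as the amidine carbon, joined by a double bond to N8 and by a single bond to N4. The third group on C6 is a methylene carbon, which carries an acetate ester through its oxygen. N8 bears an ethyl group. N4 bears a methyl group and an acetyl group, and C1 is the carbon of that acetyl group, with its own methyl group and a carbonyl oxygen. N4 therefore has three carbon neighbours and N8 has two.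

Now for the changes. C1-N4 breaks and C1-N8 forms, and these are the two bonds made or lost outright. C1 keeps its methyl group and its carbonyl oxygen. Both nitrogens stay joined to C6. In the same step, N4-C6 rises to a double bond and C6-N8 drops to a single bond, so the carbon-nitrogen double bond of the amidine now stands on the other side of C6. In the product, N8 carries the ethyl and acetyl groups, and N4 carries its methyl group alone.

The acetate ester, the methylene carbon and the ethyl group are the same on both sides of the arrow. Reactant and product are isomers, and neither has a formal charge.

In this class one molecule passes through the saddle point; level, geometries and harmonic frequencies: B3LYP-D3(BJ)/def2-SVP, gas phase; both barriers count from the reactant at its lowest located minimum.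

Vibrations keep half a quantum each even at absolute zero: the zero-point energy; its change on the way to the saddle point goes into the barrier.

The barrier goes from 31.4 kcal/mol in electronic energy to 30.0 kcal/mol with zero-point energy: by -1.4 kcal/mol.

59 reactions counted for the class: a median correction of -1.7 kcal/mol, four in five between -2.0 kcal/mol and -1.4 kcal/mol.

A margin of 0.3 kcal/mol around the electronic barrier less 1.7 kcal/mol took in at least four in five of these reactions: keep it for a further reaction.

Here: 31.4 kcal/mol less 1.7 kcal/mol leaves 29.7 kcal/mol, against 30.0 kcal/mol computed: 0.3 kcal/mol apart, inside the margin.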